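`C[C:3]#[N+:1][CH2-:4].C=[C:8]=[CH2:7]>>C=[C:8]1[C:3](C)=[N:1][CH2:4][CH2:7]1`

`Fc1ccc([C:3]#[N+:1][CH2-:4])cc1.C=[C:8]=[CH2:7]>>C=[C:8]1[C:3](c2ccc(F)cc2)=[N:1][CH2:4][CH2:7]1`

As drawn, from left to right, either reaction is a 1,3-dipolar cycloaddition of a nitrile ylide to an alkene.

The single change between the two structures is the group on C3, an atom that gains a bond: a methyl group in the methyl member, a 4-fluorophenyl group in the 4-fluorophenyl member, its ring bearing fluorine at the position opposite the bond to C3. In both members one molecule is a nitrile ylide: C3 is joined by a triple bond to N1, which carries the positive formal charge, and N1 is joined to C4, a methylene end with the negative formal charge. The partner is allene, a chain of three carbons joined by two double bonds, with C8 at its centre and C7 at one end. Two bonds form, C3-C8 and C4-C7, and none breaks. C8-C7 drops to a single bond, and the triple bond at N1 is drawn as a double bond in the product. Each product contains a five-membered ring of four carbons and one nitrogen. In that ring C8 bears an exocyclic methylene group, the remaining double bond of allene, and C3 holds the double bond to N1.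

No structure is optimised anew for the other kind of energy: geometries and harmonic frequencies are those of B3LYP-D3(BJ)/def2-SVP; both members' barriers are counted from the separated molecules; two barriers that lie 1.0 kcal/mol or less apart count as too close to call; every barrier below is computed at B3LYP-D3(BJ)/def2-SVP in the gas phase; a free energy here means 298.15 K and an ideal gas at 1 atm for every molecule; at the saddle point the two molecules move as one: of two molecules' translation and rotation only one molecule's is left, and the free energy counts that loss where the electronic energy does not.

The methyl member comes to a barrier of 5.3 kcal/mol in electronic energy, the 4-fluorophenyl member to one of 5.8 kcal/mol: the two lie 0.5 kcal/mol apart, too close to call.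

The barriers in free energy are 16.9 kcal/mol for the methyl member and 18.1 kcal/mol for the 4-fluorophenyl member; between the two lies a gap of 1.2 kcal/mol, the methyl member being the lower.

Going from electronic energy to free energy, the barrier of the methyl member moves by +11.6 kcal/mol, that of the 4-fluorophenyl member by +12.3 kcal/mol; the 4-fluorophenyl member's barrier less the methyl member's makes a gap of +0.5 kcal/mol before the change and of +1.2 kcal/mol after, a move of 0.7 kcal/mol.

With 84 pairs of 96 reactions of this class counted, barriers move by 13.1 kcal/mol in the median, gaps by 0.3 kcal/mol, each taken without its sign; in eight of ten pairs the gap moves by 0.7 kcal/mol at most; where the gap is called in electronic energy, in 57 pairs, the order holds in free energy in 55, turns in none and is too close to call in 2; this pair is among those counted.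

Where a further pair of the class comes in, the estimate of the gap in free energy is the gap in electronic energy, to within 0.7 kcal/mol in eight cases of ten; a barrier by itself moves by 13.1 kcal/mol in the median, at least twice as far as a gap (0.3 kcal/mol); the 0.7 kcal/mol comes from the spread of the gaps' moves and says nothing of the error of the harmonic treatment.

This pair's gap moves by 0.7 kcal/mol, within the allowance of 0.7 kcal/mol; too close to call in electronic energy, the pair's order is called in free energy: the methyl member has the lower barrier.

How often such an estimate holds was counted on some computed cases of the class; for further cases it may hold less often.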